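Notes to self on this step, starting from what is drawn. One partner is `[O:7]=[CH:8]O`: the carbon C8 carries a hydrogen, a hydroxyl group and the doubly bonded oxygen O7. The other partner is `N=[C:9]=[CH:3][CH2:4]N`: C9 is the middle atom of a cumulated unit, doubly bonded to an imine nitrogen on one side and to C3 on the other. C3 is joined to C4, and C4 bears an amino group and the hydrogen H4. The product is `[H]/N=[C:9](\[CH:3]=[CH:4]/N)[CH:8](O)[OH:7]`, with a dihydroxymethyl group on C9.

Reading the two sides against each other gives the list of changes. C8-C9 forms. O7-H4 forms. C4-H4 breaks. As drawn, C9-C3 drops to a single bond, C3-C4 rises to a double bond, and C8-O7 drops to a single bond. The reacting atoms C8, C9, C3, C4, H4 and O7 make a ring of six atoms at the transition state.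

Now the blind reasoning from structures alone. The forecaster reasoned that the pairing of C8 and C9 is a poor electronic match. The acid carbon was thought to be only weakly electrophilic, and the forecaster judged C9 to be electrophilic as well. The forecaster argued that the amino group on C4 should make H4 easy to release. Uptake of H4 by O7 was then expected to activate C8 toward attack. So the hydrogen was expected to move toward O7 ahead of the closing of the carbon-carbon bond, with the path expected to run in two stages through a region like an ion pair. The forecaster pictured a late transition state that would belong mainly to the hydrogen transfer. The forecaster reasoned that such a transfer to an unactivated carbonyl partner is costly, so the barrier should lie above ordinary pericyclic values.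

Conventions, once: what follows is electronic energy at B3LYP-D3(BJ)/def2-SVP in the gas phase wherever nothing else is named, with each barrier counted from the complex of the two partners. Also, the bond orders are of Wiberg's kind, in the IAO basis.

Walking the path from the reactant end, the thing to look at on the way up is where H4 stands between C4 and O7, and how long the gap from C8 to C9 is. In the calculation, 27% into the stretch of the path in which the bonds change, the electronic energy at B3LYP-D3(BJ)/def2-SVP in the gas phase stands at 35.2 kcal/mol above the complex of the two partners; C8-C9 is 2.17 Å long (bond order 0.17), O7-H4 is 1.62 Å long (0.11), C4-H4 is 1.13 Å long (0.78).

Next question: where is the top? The answer is that the transition state lies at 47% of the stretch of the path in which the bonds change. On that placement, the blind forecast that the transition state would be late does not hold: judged by how far the bond changes have come, the transition state is central.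

How high is it? The path's own maximum corresponds to a barrier of 46.2 kcal/mol in electronic energy above the complex of the two partners at B3LYP-D3(BJ)/def2-SVP in the gas phase. The single point on the same geometry yields a barrier of 51.1 kcal/mol in electronic energy above the complex of the two partners at ωB97M-V/def2-TZVP//B3LYP-D3(BJ)/def2-SVP in the gas phase. Regarding the height, the blind forecast of 41.0 kcal/mol for the barrier in electronic energy above the complex of the two partners at B3LYP-D3(BJ)/def2-SVP in the gas phase was 5.2 kcal/mol too low.

Do the bonds go one by one? As for the sequence, the blind forecast that O7-H4 would change before C8-C9 along the path has the numbers leaning against it: at the point quoted on the way up they put C8-C9 slightly ahead, though not by enough on every measure for a firm call. The forecast that the path would run in two stages does not hold: along the path the bonds change in one stage.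

Finally the product end, where the same three distances are worth checking again: 100% into the stretch of the path in which the bonds change, the electronic energy at B3LYP-D3(BJ)/def2-SVP in the gas phase stands at 8.8 kcal/mol above the complex of the two partners; C8-C9 is 1.61 Å long (bond order 0.89), O7-H4 is 0.98 Å long (0.81), C4-H4 is 1.94 Å long (0.05).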